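What number should I quote as the barrier for this ring losing its sulfur dioxide?

Let us start with the drawing: `O=[S@@:3]1[CH2:1][C:2](c2cccc(F)c2)=[CH:4][CH2:7][O:9]1>>O=[S:3]=[O:9].Fc1cccc([C:2](=[CH2:1])[CH:4]=[CH2:7])c1`. The sulfur S3 bears a doubly bonded oxygen and is bonded to the methylene carbon C1 and to the ring oxygen O9. C2, next to C1, carries the fluorophenyl group and is double-bonded to C4. C7 is a second methylene carbon, joined to O9. The ring as drawn has six atoms. The step drawn here, read from left to right, is a retro-hetero-Diels-Alder loss of sulfur dioxide from a sultine to a diene. C1-S3 breaks, and C7-O9 breaks in the same step. C1-C2 rises to a double bond, C4-C7 rises to a double bond, O9-S3 rises to a double bond, and C2-C4 drops to a single bond.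

Before any number, consider a blind forecast made from the structures. The forecaster reasoned that the two bonds to be broken were weak and polarized single bonds. It reasoned that the sulfur should gain stability on becoming sulfur dioxide. The ring was thought to hold its atoms close to the geometry of the fragments. The forecaster expected a barrier beneath that of an all-carbon ring opening of this kind. It reasoned that conjugation of the fluorophenyl group with the new diene should ease the barrier a little further. The forecaster thought the ring should lie beneath the separated pieces in electronic energy, so the opening should cost energy. It reasoned that the same conjugation should trim that cost.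

Now for the convention behind the numbers. The level is ωB97M-V/def2-TZVP//B3LYP-D3(BJ)/def2-SVP in the gas phase and the energies are given in electronic energy, unless something else is named; a barrier is counted from the reactant at its lowest located minimum. On that footing, the calculation gives a barrier of 23.3 kcal/mol in electronic energy above the reactant at its lowest located minimum at ωB97M-V/def2-TZVP//B3LYP-D3(BJ)/def2-SVP in the gas phase. The blind forecast of 22.0 kcal/mol for the barrier in electronic energy above the reactant at its lowest located minimum at ωB97M-V/def2-TZVP//B3LYP-D3(BJ)/def2-SVP in the gas phase was 1.3 kcal/mol too low, which counts as a hit.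

Next comes the starting point of the count. This step begins from one molecule, so the question is which minimum of that molecule serves as zero. The minimum at the reactant end of the path is a starting point of its own, and from it the climb comes to a barrier of 23.3 kcal/mol in electronic energy above the minimum at the reactant end of the path at ωB97M-V/def2-TZVP//B3LYP-D3(BJ)/def2-SVP in the gas phase.

Then there is the level of theory. Keeping the structures of the saddle point and of the minima on both sides as B3LYP-D3(BJ)/def2-SVP gave them, the barrier in electronic energy above the reactant at its lowest located minimum in the gas phase is 19.1 kcal/mol at B3LYP-D3(BJ)/def2-SVP, 26.1 kcal/mol at M06-2X/6-311+G(d,p), 20.4 kcal/mol at PBE0-D3(BJ)/def2-TZVP, 24.0 kcal/mol at ωB97X-D/6-311+G(d,p) and 23.3 kcal/mol at ωB97M-V/def2-TZVP. Each of the other levels can also be held against the one that made the geometries. For the first of them, set against B3LYP-D3(BJ)/def2-SVP, PBE0-D3(BJ)/def2-TZVP//B3LYP-D3(BJ)/def2-SVP raises the barrier, counted from the reactant at its lowest located minimum, by 1.3 kcal/mol, both in electronic energy in the gas phase. With the second, set against B3LYP-D3(BJ)/def2-SVP, ωB97X-D/6-311+G(d,p)//B3LYP-D3(BJ)/def2-SVP raises the barrier, counted from the reactant at its lowest located minimum, by 4.9 kcal/mol, both in electronic energy in the gas phase. And for the third, set against B3LYP-D3(BJ)/def2-SVP, M06-2X/6-311+G(d,p)//B3LYP-D3(BJ)/def2-SVP raises the barrier, counted from the reactant at its lowest located minimum, by 7.0 kcal/mol, both in electronic energy in the gas phase.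

Finally, we come to where the step leads. The path ends with a reaction energy of 8.2 kcal/mol in electronic energy between the minima at the two ends of the path at ωB97M-V/def2-TZVP//B3LYP-D3(BJ)/def2-SVP in the gas phase. The same path also shows a reaction energy of 9.6 kcal/mol in electronic energy between the minima at the two ends of the path at B3LYP-D3(BJ)/def2-SVP in the gas phase. The two sides show a reaction energy of 9.9 kcal/mol in electronic energy between the separate, relaxed molecules of the two sides at ωB97M-V/def2-TZVP//B3LYP-D3(BJ)/def2-SVP in the gas phase. The blind forecast of 9.0 kcal/mol for the reaction energy in electronic energy between the separate, relaxed molecules of the two sides at ωB97M-V/def2-TZVP//B3LYP-D3(BJ)/def2-SVP in the gas phase was 0.9 kcal/mol too low, which counts as a hit.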